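When `C=[N+](C)[N-]C(C)=O` meets `C=CCOC`, which carbon of the double bond goes to which end of the other molecule, and how high is the barrier for each way of joining them?

Start by labelling the atoms: `CC(=O)[N-:3][N+:7](C)=[CH2:1]` and `COC[CH:8]=[CH2:5]`. In the first molecule, C1 is the methylene end, doubly bonded to N7, which carries a methyl group and the formal positive charge. N3 carries the acetyl group and the formal negative charge. In the second molecule, C8 bears the methoxymethyl group and C5 is the unsubstituted end of the double bond.

Now look at the fork. C1 and N3 each take a new bond to one of the two carbons of the double bond. One way, C1 bonds to C8 and N3 bonds to C5, giving `COC[C@H:8]1[CH2:1][N:7](C)[N:3](C(C)=O)[CH2:5]1`, with the substituted carbon at carbon. The other way, C1 bonds to C5 and N3 bonds to C8, giving `COC[C@@H:8]1[CH2:5][CH2:1][N:7](C)[N:3]1C(C)=O`, with the substituted carbon at nitrogen. Either product holds a five-membered ring. Two bonds form in each case, C1-N7 drops to a single bond, and so does C8-C5. Each orientation comes with an endo and an exo transition state, which makes four paths from the same two molecules.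

How far have the new bonds come at each transition state, how high is each barrier, and can the calculation separate the four? For the bonds, bond orders are Wiberg bond orders in the IAO basis and charges are IAO charges, at B3LYP-D3(BJ)/def2-SVP. For the energies, barriers are counted from the separated molecules; unless something else is named they are given in electronic energy, in the gas phase, at ωB97M-V/def2-TZVP//B3LYP-D3(BJ)/def2-SVP.

Begin with the exo shape in which C1 meets C8. Here C1-C8 stands at 33% of its change in bond order at the transition state of the exo substituted carbon at carbon path, and N3-C5 stands at 28% of its change in bond order. This path has an 11.6 kcal/mol barrier in electronic energy above the separated molecules at ωB97M-V/def2-TZVP//B3LYP-D3(BJ)/def2-SVP in the gas phase on the exo substituted carbon at carbon path.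

Keep that orientation and take the endo shape. Now C1-C8 stands at 34% of its change in bond order at the transition state of the endo substituted carbon at carbon path, while N3-C5 stands at 30% of its change in bond order. The path shows an 11.1 kcal/mol barrier in electronic energy above the separated molecules at ωB97M-V/def2-TZVP//B3LYP-D3(BJ)/def2-SVP in the gas phase on the endo substituted carbon at carbon path.

Turn to the other orientation, in which C1 meets C5, and take the endo shape. In the optimised structure, C1-C5 stands at 38% of its change in bond order at the transition state of the endo substituted carbon at nitrogen path, and N3-C8 stands at 26% of its change in bond order. This path comes to a 10.3 kcal/mol barrier in electronic energy above the separated molecules at ωB97M-V/def2-TZVP//B3LYP-D3(BJ)/def2-SVP in the gas phase on the endo substituted carbon at nitrogen path.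

Then take the exo shape of that orientation. Here C1-C5 stands at 36% of its change in bond order at the transition state of the exo substituted carbon at nitrogen path, and N3-C8 stands at 25% of its change in bond order. The path has an 11.4 kcal/mol barrier in electronic energy above the separated molecules at ωB97M-V/def2-TZVP//B3LYP-D3(BJ)/def2-SVP in the gas phase on the exo substituted carbon at nitrogen path.

Now set the paths side by side. The four barriers cover a range of 1.3 kcal/mol between the lowest and the highest value of the barrier in electronic energy above the separated molecules at ωB97M-V/def2-TZVP//B3LYP-D3(BJ)/def2-SVP in the gas phase in the series. For the two endo paths, the barrier in electronic energy above the separated molecules at ωB97M-V/def2-TZVP//B3LYP-D3(BJ)/def2-SVP in the gas phase of the endo substituted carbon at carbon path and that of the endo substituted carbon at nitrogen path lie 0.8 kcal/mol apart, which counts as about the same. The endo substituted carbon at nitrogen path and the endo substituted carbon at carbon path lie too close to name a winner. For the two exo paths, the barrier in electronic energy above the separated molecules at ωB97M-V/def2-TZVP//B3LYP-D3(BJ)/def2-SVP in the gas phase on the exo substituted carbon at nitrogen path, 11.4 kcal/mol, and that on the exo substituted carbon at carbon path, 11.6 kcal/mol, are about the same.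

What about the position of the saddle points along the paths? In the calculation, the transition state is early in all four paths.

And what charge does each carbon of the double bond carry in the two orientations? Take the endo paths: the calculation places a charge of -0.33 e on C5 at the transition state of the endo substituted carbon at nitrogen path, beside a charge of -0.24 e on C5 at the transition state of the endo substituted carbon at carbon path. For C8, the same two paths have a charge of -0.09 e on C8 at the transition state of the endo substituted carbon at nitrogen path and a charge of -0.20 e on C8 at the transition state of the endo substituted carbon at carbon path.

For the products, in rising order of the reaction energy in electronic energy between the separate, relaxed molecules of the two sides at ωB97M-V/def2-TZVP//B3LYP-D3(BJ)/def2-SVP in the gas phase: the endo substituted carbon at nitrogen path, -53.5 kcal/mol, and the exo substituted carbon at nitrogen path, -53.5 kcal/mol, about the same; the endo substituted carbon at carbon path, -50.5 kcal/mol, and the exo substituted carbon at carbon path, -50.5 kcal/mol, about the same.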